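How high is the barrier to turning this amide about its central bond? We start at the whiteboard with the drawing.

`c12n(CC3CCCCC3)cc(C)c1cc[c:1](c2)[C:4]([NH:2][c:3]1c(Cl)cncc1Cl)=[O:5]`

We read the labels in order. C1 belongs to the benzene ring of an indole, and a methyl group and a cyclohexylmethyl group sit on the other ring of that indole, far from the amide. C4 joins C1, carries O5 and binds N2. N2 holds H2 and C3, and C3 belongs to a pyridine ring with a chlorine on each side of it. The moving part is C4-N2. The step is a turn about the carbon-nitrogen bond of an N-aryl amide. Before the turn C3 stands on the side of O5, and after the turn H2 does. Both energies and geometries were taken from OrbMol v2, which is a neural network potential.

The forecaster saw only the drawing and the motion, and traced the barrier to the partial double character of the amide bond, which rotation broke by ending the donation of the nitrogen lone pair into the carbonyl. The electron-poor dichloropyridine ring, though twisted out of the amide plane by its chlorines, seemed to pull on that lone pair and weaken the donation from the outset. At the saddle point, the forecaster reasoned, the freed lone pair turned toward that ring and gained stabilisation, which took the barrier down further. The aromatic ring on C4 also appeared to compete with nitrogen in donating to the carbonyl. Strain looked modest, with the twisted ring sliding past the aromatic group and H2 too small to cause trouble, and the bare gas phase offered the polar start no extra stabilisation. The forecaster dismissed the remote alkyl groups, settled on a moderate barrier, and pictured the axis stretching almost to a single bond around a pyramidalised nitrogen.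

Now we turn to the calculation. The measure is gas-phase electronic energy, from the first minimum, except where stated. The computation shows an 8.9 kcal/mol barrier in electronic energy and puts 9.0 kcal/mol as the free energy of activation at 298 K (Grimme's treatment of low modes) beside it. One starting conformer underlies the barrier. The guess for the barrier in electronic energy, 16.5 kcal/mol, ended up 7.6 kcal/mol too high. The potential aims to copy ωB97M-V in def2-TZVPD. The end lies at 0.5 kcal/mol in electronic energy against the start, which counts as level. The free energy of the step at 298 K comes to 0.2 kcal/mol.

Next we follow the atoms along the path. The dihedral angle O5-C4-N2-H2 passes from about 150° through 60° at the saddle point to about 15°. The dihedral angle O5-C4-N2-C3 moves from about 0° before the turn to -78° at the saddle and to about -165° after the turn. At the saddle point both groups on N2 lean toward O5, one on each face of the carbonyl plane.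

Now we look at the axis. At the saddle point C4-N2 is 1.46 Å; it is 1.40 Å before the turn and 1.40 Å after the turn. The guess for the axis at the saddle point, 1.44 Å, ended up 0.02 Å too short. Before the turn the total of the bond angles around N2 is 352°, at the saddle point about 345°, after the turn 360°. C4-O5 is 1.21 Å before the turn, 1.20 Å at the transition state and 1.21 Å after the turn. C4-C1 runs from 1.49 Å through 1.48 Å in the transition state to 1.49 Å.

Finally, we mark the neighbours on the board. A turn about C1-C4 comes with the motion. The group joined through N2-C3 turns as well. Just one of the two paths over the top was computed.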